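Which bonds have to be made and broken in `CC(C)C[CH2:7][C:9][O:2]C>>CC(C)C/[CH:7]=[CH:9]\[O:2]C`? The bond C9-H7 forms and the bond C7-H7 breaks, as H7 passes from C7 to the neighbouring C9.

As drawn, from left to right, this step is a 1,2-shift of hydrogen in a singlet carbene.

What is the molecule on the left? It is a carbene with C9 as the carbene carbon. C9 has two bonds, one to O2 and one to C7, and it bears no hydrogen. O2 carries a methyl group, and the carbene is a methoxy carbene. C7 is a methylene carbon: it bears H7, one further hydrogen and an isobutyl group.

What is the molecule on the right? It is an enol ether. C7-C9 rises to a double bond. C9 bears the former H7 and the methoxy group, while C7 bears one hydrogen and the isobutyl group. As drawn, the methoxy and isobutyl groups stand cis across the double bond.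

All energies are electronic energies in the gas phase; reaction energies are differences between the reactant and the product, each at its lowest located minimum; both levels are run on one set of geometries, from B3LYP-D3(BJ)/def2-SVP.

From B3LYP-D3(BJ)/def2-SVP to B3LYP-D3(BJ)/def2-TZVP this step's reaction energy goes from -43.0 kcal/mol to -42.7 kcal/mol: the reaction energy shifts by +0.3 kcal/mol.

Within the class, over 117 counted steps, the shift has a median of +1.5 kcal/mol, eight of ten from +0.7 kcal/mol to +2.2 kcal/mol; this step is among those counted and lies under that span.

On a further step of the class, add 1.5 kcal/mol to its reaction energy at B3LYP-D3(BJ)/def2-SVP to estimate the one at B3LYP-D3(BJ)/def2-TZVP, give or take 0.8 kcal/mol, that span's farthest reach from its median; the margin is on the shift between the two levels alone, not on how accurate either level is.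

On this step: -43.0 kcal/mol plus 1.5 kcal/mol gives -41.5 kcal/mol, where B3LYP-D3(BJ)/def2-TZVP gives -42.7 kcal/mol; 1.2 kcal/mol apart, outside the margin.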